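`Clc1ccccc1[C:9]#[N+:2][O-:6].CC(=O)[C:4]#[CH:8]`

Begin with the ring in which the bonds change: the five reacting atoms C9, N2, O6, C4 and C8 at the saddle point of `Clc1ccccc1[C:9]#[N+:2][O-:6].CC(=O)[C:4]#[CH:8]>>CC(=O)[c:4]1[o:6][n:2][c:9](-c2ccccc2Cl)[cH:8]1`. Now look at the left side. In `[O-:6][N+:2]#[C:9]c1ccccc1Cl` the chain C9, N2, O6 hangs on the chlorophenyl group, with a formal plus charge on N2 and a formal minus charge on O6. In `[CH:8]#[C:4]C(C)=O` the triple bond C8-C4 carries the acetyl group on C4, and C8 bears a hydrogen. What has to happen? Two new bonds form, C9-C8 and O6-C4. In `CC(=O)[c:4]1[cH:8][c:9](-c2ccccc2Cl)[n:2][o:6]1` you find the acetyl group on C4, the chlorophenyl group on C9, and O6 bonded to both N2 and C4. As drawn, from left to right, this step is a 1,3-dipolar cycloaddition of a nitrile oxide to an alkyne.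

Where do the structures come from? The saddle point and the minima on both sides were optimised at B3LYP-D3(BJ)/def2-SVP, and each other level you meet here is a single point on those structures. Two questions stay open. How high is the barrier of this step? And how far does that number differ from level to level?

For all that comes, the level is B3LYP-D3(BJ)/def2-SVP in the gas phase, the energies are given in electronic energy and a barrier is counted from the separated molecules, unless something else is named. The calculation gives a barrier that comes to 7.5 kcal/mol in electronic energy above the separated molecules at B3LYP-D3(BJ)/def2-SVP in the gas phase. Beside that barrier stands a -83.9 kcal/mol reaction energy in electronic energy between the separate, relaxed molecules of the two sides at B3LYP-D3(BJ)/def2-SVP in the gas phase.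

Turn to B3LYP-D3(BJ)/6-31G(d), a single point with a different basis set. What do you get there? You get a barrier that comes to 5.6 kcal/mol in electronic energy above the separated molecules at B3LYP-D3(BJ)/6-31G(d)//B3LYP-D3(BJ)/def2-SVP in the gas phase, and with it a -87.1 kcal/mol reaction energy in electronic energy between the separate, relaxed molecules of the two sides at B3LYP-D3(BJ)/6-31G(d)//B3LYP-D3(BJ)/def2-SVP in the gas phase. Against the starting level, from B3LYP-D3(BJ)/def2-SVP to B3LYP-D3(BJ)/6-31G(d)//B3LYP-D3(BJ)/def2-SVP the barrier, counted from the separated molecules, falls by 1.9 kcal/mol; both barriers are in electronic energy in the gas phase.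

Now keep the basis set of the optimisation and take PBE0-D3(BJ)/def2-SVP. On the same geometries you find a barrier that comes to 7.5 kcal/mol in electronic energy above the separated molecules at PBE0-D3(BJ)/def2-SVP//B3LYP-D3(BJ)/def2-SVP in the gas phase, along with a -91.7 kcal/mol reaction energy in electronic energy between the separate, relaxed molecules of the two sides at PBE0-D3(BJ)/def2-SVP//B3LYP-D3(BJ)/def2-SVP in the gas phase. And the shift? Here, from B3LYP-D3(BJ)/def2-SVP to PBE0-D3(BJ)/def2-SVP//B3LYP-D3(BJ)/def2-SVP the barrier, counted from the separated molecules, moves by 0.0 kcal/mol: the two values count as about the same; both barriers are in electronic energy in the gas phase.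

Next is ωB97X-D/def2-SVP, again with that basis set. You read off a barrier that comes to 11.7 kcal/mol in electronic energy above the separated molecules at ωB97X-D/def2-SVP//B3LYP-D3(BJ)/def2-SVP in the gas phase, and next to it a -89.9 kcal/mol reaction energy in electronic energy between the separate, relaxed molecules of the two sides at ωB97X-D/def2-SVP//B3LYP-D3(BJ)/def2-SVP in the gas phase. In this case, from B3LYP-D3(BJ)/def2-SVP to ωB97X-D/def2-SVP//B3LYP-D3(BJ)/def2-SVP the barrier, counted from the separated molecules, rises by 4.2 kcal/mol; both barriers are in electronic energy in the gas phase.

Then comes ωB97X-D/def2-TZVP, with a different basis set. On those geometries you now find a barrier that comes to 14.3 kcal/mol in electronic energy above the separated molecules at ωB97X-D/def2-TZVP//B3LYP-D3(BJ)/def2-SVP in the gas phase, paired with a -83.4 kcal/mol reaction energy in electronic energy between the separate, relaxed molecules of the two sides at ωB97X-D/def2-TZVP//B3LYP-D3(BJ)/def2-SVP in the gas phase. Measured against the starting level, from B3LYP-D3(BJ)/def2-SVP to ωB97X-D/def2-TZVP//B3LYP-D3(BJ)/def2-SVP the barrier, counted from the separated molecules, rises by 6.8 kcal/mol; both barriers are in electronic energy in the gas phase.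

One level remains, M06-2X/def2-TZVP. What does it say? It says a barrier that comes to 15.0 kcal/mol in electronic energy above the separated molecules at M06-2X/def2-TZVP//B3LYP-D3(BJ)/def2-SVP in the gas phase, and for the whole step a -82.2 kcal/mol reaction energy in electronic energy between the separate, relaxed molecules of the two sides at M06-2X/def2-TZVP//B3LYP-D3(BJ)/def2-SVP in the gas phase. Last of all, from B3LYP-D3(BJ)/def2-SVP to M06-2X/def2-TZVP//B3LYP-D3(BJ)/def2-SVP the barrier, counted from the separated molecules, rises by 7.5 kcal/mol; both barriers are in electronic energy in the gas phase.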